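A: On seeing `N#C[C:4]1(C#N)[CH2:7][N:6]1c1ccc(C=O)cc1>>N#C[C-:4](C#N)[N+:6](c1ccc(C=O)cc1)=[CH2:7]`, the forecaster thought that the two cyano groups on C4 would be the decisive substituents.

B: Before the reasoning, what do the drawn structures themselves give?

A: As drawn, from left to right, this step is a ring opening of an aziridine to an azomethine ylide.

B: And which atoms take part?

A: The three-membered ring holds C4, C7 and N6. C4 carries both cyano groups, C7 is a methylene carbon, and N6 carries an aryl ring with a formyl group para to the nitrogen. On the right, C4 bears the formal negative charge and N6 the formal positive one. C4-C7 breaks, and N6-C7 rises to a double bond.

B: What role did the forecaster give the cyano groups?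

A: It reasoned that they would take up the negative charge building on C4 as the bond stretches. The opening should then be much easier than for a bare ring.

B: And the aryl group on N6?

A: The forecaster judged that its net effect on the barrier would be small. The ring should pull density from the nitrogen, but it should also conjugate with the new double bond.

B: What did that imply for the saddle point?

A: The forecaster assumed that the open form would have no surroundings to stabilize it. The transition state should therefore lie on the product side, and it should be late. C4-C7 should already stand far past a normal single-bond length. The forecaster inferred a figure for the barrier from the anion stabilization.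

B: Then the calculation. What does it do with C4-C7?

A: One convention comes ahead of the geometry. The charges are IAO charges and the bond orders are of Wiberg's kind, in the IAO basis, at B3LYP-D3(BJ)/def2-SVP. The optimised path has C4-C7 at 1.52 Å at the reactant end of the path and C4-C7 at 2.02 Å at the transition state. The forecast of 2.15 Å for C4-C7 came out 0.13 Å too long, which counts as a hit.

B: How much bonding remains at the saddle point?

A: The structure shows a bond order of 0.51 for C4-C7 beside a bond order of 1.23 for N6-C7. C4-C7 has made 58% of its change in bond order. The blind forecast that the transition state would be late does not hold: this is a central transition state. In the calculation, the path has a single stage.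

B: What about the charges on the two carbon ends of the breaking bond?

A: On the carbon with the cyano groups, the charges are 0.05 e on C4 at the reactant end of the path and -0.03 e on C4 at the transition state. On the methylene carbon, they are -0.12 e on C7 at the reactant end of the path and -0.10 e on C7 at the transition state.

B: Now the energies. On what footing do they stand?

A: Energies are given in electronic energy at ωB97M-V/def2-TZVP//B3LYP-D3(BJ)/def2-SVP in the gas phase, unless something else is named, and a barrier is counted from the reactant at its lowest located minimum. The opening comes with an 8.2 kcal/mol reaction energy in electronic energy between the separate, relaxed molecules of the two sides at ωB97M-V/def2-TZVP//B3LYP-D3(BJ)/def2-SVP in the gas phase.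

B: What does a continuum around the molecule do to the barrier?

A: Going from the gas phase to a conductor-like polarizable continuum model of acetonitrile at B3LYP-D3(BJ)/def2-SVP, in electronic energy, lowers the barrier, counted from the reactant at its lowest located minimum, by 2.1 kcal/mol. With the second model of that solvent, going from the gas phase to the SMD (solvation model based on density) continuum model of acetonitrile at B3LYP-D3(BJ)/def2-SVP, in electronic energy, lowers the barrier, counted from the reactant at its lowest located minimum, by 1.9 kcal/mol.

B: And the other solvent?

A: Going from the gas phase to a conductor-like polarizable continuum model of toluene at B3LYP-D3(BJ)/def2-SVP, in electronic energy, moves the barrier, counted from the reactant at its lowest located minimum, by 0.9 kcal/mol, which counts as about the same. With its second model, going from the gas phase to the SMD (solvation model based on density) continuum model of toluene at B3LYP-D3(BJ)/def2-SVP, in electronic energy, lowers the barrier, counted from the reactant at its lowest located minimum, by 1.2 kcal/mol.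

B: How high is the barrier across the methods?

A: Keeping the structures of the saddle point and of the minima on both sides as B3LYP-D3(BJ)/def2-SVP gave them, the barrier in electronic energy above the reactant at its lowest located minimum in the gas phase is 24.8 kcal/mol at B3LYP-D3(BJ)/def2-SVP, 25.4 kcal/mol at B3LYP-D3(BJ)/def2-TZVP, 28.6 kcal/mol at PBE0-D3(BJ)/def2-SVP, 31.5 kcal/mol at ωB97X-D/def2-TZVP and 33.1 kcal/mol at ωB97M-V/def2-TZVP. The blind forecast of 27.0 kcal/mol for the barrier in electronic energy above the reactant at its lowest located minimum at ωB97M-V/def2-TZVP//B3LYP-D3(BJ)/def2-SVP in the gas phase came out 6.1 kcal/mol too low.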